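Nothing here is taken on trust, so the drawing comes first. In `[N-:4]=[N+:9]=[N:7]c1ccccc1Cl`, N7 is the nitrogen bonded to a benzene ring, and that ring carries a chlorine on the carbon next to the one bearing N7. N7 is joined to N9, which bears the formal positive charge, and N9 is joined to the terminal N4, which bears the formal negative charge. In `[CH:6]#[C:2]C(C)=O`, C2 and C6 are joined by a triple bond: C2 carries the acetyl group, and C6 carries a hydrogen. The reaction as drawn is `Clc1ccccc1[N:7]=[N+:9]=[N-:4].CC(=O)[C:2]#[CH:6]>>CC(=O)[c:2]1[n:4][n:9][n:7](-c2ccccc2Cl)[cH:6]1`.

The step drawn here, read from left to right, is a 1,3-dipolar cycloaddition of an azide to an alkyne.

Read the right-hand side with care. Two bonds form, N7-C6 and N4-C2. The product holds a new ring of five atoms. The drawing fixes one pairing of ends: the nitrogen bearing the chlorophenyl ring meets the carbon bearing the hydrogen, and the terminal nitrogen meets the carbon bearing the acetyl group. N9 stands between N7 and N4 on both sides of the arrow. The drawing says nothing on energies, on distances or on where the path crests.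

Any figure needs its terms stated. Unless something else is named, barriers are counted from the complex of the two partners and given in electronic energy, in the gas phase, at B3LYP-D3(BJ)/def2-SVP. The bond orders are of Wiberg's kind, in the IAO basis.

Where does the transition state lie? 33% of the stretch of the path in which the bonds change lies before the transition state. Is that early or late, and by what measure? Early or late is judged here by the bond orders: on average the two forming bonds have come 23% of their way at the transition state (early under 40%, late over 60%), which makes it early; the place on the way, in per cent of the stretch, is a second measure. At the transition state, what separates N7 from C6, and N4 from C2? 33% of the way along the stretch of the path in which the bonds change, the electronic energy at B3LYP-D3(BJ)/def2-SVP in the gas phase lies 17.4 kcal/mol above the complex of the two partners; N7-C6 measures 2.08 Å (bond order 0.32), N4-C2 measures 2.25 Å (0.27).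

How high is the barrier, at each of the two levels? The climb comes out as a barrier that comes to 17.4 kcal/mol in electronic energy above the complex of the two partners at B3LYP-D3(BJ)/def2-SVP in the gas phase. Beside it stands a barrier that comes to 20.4 kcal/mol in electronic energy above the complex of the two partners at ωB97M-V/def2-TZVP//B3LYP-D3(BJ)/def2-SVP in the gas phase.

The path runs in one stage.

Further along, how long are N7-C6 and N4-C2, and what bond orders do they carry? 98% of the way along the stretch of the path in which the bonds change, the electronic energy at B3LYP-D3(BJ)/def2-SVP in the gas phase lies 46.1 kcal/mol below the complex of the two partners; N7-C6 measures 1.43 Å (bond order 1.17), N4-C2 measures 1.43 Å (1.23). At 98% of that stretch the path is not yet at its end: the energy there lies 24.6 kcal/mol above the minimum at the product end of the path. For the step as a whole, the calculation gives a -70.7 kcal/mol reaction energy in electronic energy between the minima at the two ends of the path at B3LYP-D3(BJ)/def2-SVP in the gas phase.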